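Which bonds change in the step `Clc1cccc([C:4]#[CH:1])c1.C1CO[BH:7]O1>>Clc1cccc(/[CH:4]=[CH:1]/[B:7]2OCCO2)c1`, how far has each come at the transition state, and how high is the barrier?

C1-B7 forms, C4-H7 forms and B7-H7 breaks. As drawn, from left to right, this step is a hydroboration of an alkyne by a free monomeric borane, boron and hydrogen adding to one side over four centres. Partner A is `[CH:1]#[C:4]c1cccc(Cl)c1`, which bears C1 and C4, and partner B is `[BH:7]1OCCO1`, which bears B7 and H7. In partner A, C1 is the alkyne end that carries a hydrogen atom, and C4 is the alkyne carbon joined to the benzene ring, which has its chlorine atom meta to the alkyne. In partner B, B7 stands in a five-membered ring between two oxygen atoms and carries H7. The new bonds therefore go to the two alkyne carbons, boron to the end carbon and hydrogen to the carbon with the ring. Three questions are open: does anything stand between the two sides on the path, how far has each bond come at the saddle point, and which partner gives up charge?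

As to the path, the path has a single stage. The saddle point has a single imaginary frequency of 654i cm-1. What moves in that mode? Of the stretching of the three forming and breaking bonds in the imaginary mode, C4-H7 makes up 81%.

What does the optimised structure look like around the reacting atoms? It has C1-B7 at 1.77 Å and C4-H7 at 1.70 Å and B7-H7 at 1.27 Å at the transition state. Against these stand B7-H7 at 1.20 Å at the reactant end of the path, then C1-B7 at 1.55 Å at the product end of the path and C4-H7 at 1.10 Å.

Bond orders and charges come next, and charges are IAO charges and bond orders are Wiberg bond orders in the IAO basis, at B3LYP-D3(BJ)/def2-SVP. How far has each bond come? C1-B7 stands at 51% of its change in bond order at the transition state; C4-H7 stands at 17% of its change in bond order; B7-H7 stands at 31% of its change in bond order. Which of the two new bonds has come further? C1-B7 is further along than C4-H7 at the transition state. The bond order of C4-H7 at the transition state, 0.16, is smaller than that of C1-B7, 0.53. The three forming and breaking bonds have made 33% of their change in bond order on average at the transition state, and the saddle point has a synchronicity of 0.72 at the transition state. Where between the two ends does the saddle point lie? The saddle point is early.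

Which partner gives up charge? Partner A has given up 0.21 e of charge at the transition state, and partner B has taken up 0.21 e of charge at the transition state. On the alkyne carbon that receives H7, the calculation has a charge of -0.03 e on C4 at the reactant end of the path and a charge of 0.12 e on C4 at the transition state.

What does it take to bend each partner into shape? Energies are given in electronic energy at ωB97M-V/def2-TZVP//B3LYP-D3(BJ)/def2-SVP in the gas phase and a barrier is counted from the separated molecules, unless something else is named. The electronic distortion energy of partner B at B3LYP-D3(BJ)/def2-SVP in the gas phase, 26.8 kcal/mol, is larger than that of partner A, 9.8 kcal/mol. Once bent, the two partners meet with an electronic interaction energy of -3.5 kcal/mol between the two distorted partners at the transition state at B3LYP-D3(BJ)/def2-SVP in the gas phase.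

How high is the barrier? The calculation puts the step at a 35.2 kcal/mol barrier above the separated molecules, in electronic energy at ωB97M-V/def2-TZVP//B3LYP-D3(BJ)/def2-SVP in the gas phase.

Where does the step end? It closes with a reaction energy that comes to -50.5 kcal/mol between the separate, relaxed molecules of the two sides, in electronic energy at ωB97M-V/def2-TZVP//B3LYP-D3(BJ)/def2-SVP in the gas phase.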